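Which bonds have to be made and broken, between which labelled atoms, in `[H]/N=[C:6](/C)[N:7](N)[C:3](=O)[N:8](C)C>>[H]/N=[C:6](/C)[N:8](C)C.N[N:7]=[C:3]=O`, and what do two kinds of calculation give for its barrier?

In this step, as in every member of its class, a carbon-nitrogen bond forms, two carbon-nitrogen bonds break and a carbon-nitrogen single bond becomes a double bond; the members are steps that start from one molecule, all from a public data set and recomputed here. The sorting looks at the changing bonds and at which of them share an atom, at nothing beyond in the molecule; the members hold up to 10 non-hydrogen atoms.

Let us take the bonds by their labels. N8-C6 forms, N7-C6 breaks, N8-C3 breaks, and N7-C3 rises to a double bond. Each of the atoms C6, N7, C3 and N8 stands in two of these changing bonds, and at the saddle point these reacting atoms form a ring of four atoms.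

Now look at what those atoms carry in the reactant, `[H]/N=[C:6](/C)[N:7](N)[C:3](=O)[N:8](C)C`. It is an open chain of ten non-hydrogen atoms, with no ring and no formal charge as drawn. N7 has three neighbours: C6, C3 and an amino group. C3 is a carbonyl carbon, double-bonded to its oxygen and single-bonded to N7 and N8. N8 is the nitrogen of a dimethylamino group, with two methyl groups on it. C6 carries a methyl group and an imine nitrogen that bears one hydrogen, and its third neighbour is N7.

One molecule gives two. In the amidine `[H]/N=[C:6](/C)[N:8](C)C`, C6 now bears N8 in the place of N7. In the amino isocyanate `N[N:7]=[C:3]=O`, C3 now bears two double bonds, one to its oxygen and one to N7, and N7 bears the amino group and C3 alone.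

Gas phase, electronic energies, barriers from the minimum at the reactant end of the path; the geometries come from B3LYP-D3(BJ)/def2-SVP. This step's barrier is 53.1 kcal/mol at B3LYP-D3(BJ)/def2-SVP and 52.6 kcal/mol at ωB97M-V/def2-TZVP: it moves by -0.5 kcal/mol. That move has a median of +0.1 kcal/mol in its class (162 steps computed alike) and runs from -2.4 kcal/mol to +4.5 kcal/mol in eight of ten: this step lies inside that span. In the median the class hardly moves, by +0.1 kcal/mol: what matters is the allowance; for a next step of this class computed alike, add the class's median to its barrier at B3LYP-D3(BJ)/def2-SVP and allow 4.4 kcal/mol either way for the barrier at ωB97M-V/def2-TZVP: it held in eight of ten or more of these steps. Two distances for this step: 0.5 kcal/mol between its barriers at B3LYP-D3(BJ)/def2-SVP and at ωB97M-V/def2-TZVP as they stand, 0.6 kcal/mol once the median is added (53.2 kcal/mol): the latter is within the allowance; on this step the median added makes the miss larger, not smaller. This step is one of the 162 steps counted.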